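`N[O:6][C:5](=[O:2])[CH:7]=[C:1](O)O`

Look at the groups as drawn: two hydroxyl groups sit on C1, an aminooxy group sits on the carbonyl carbon C5, and C7, bearing one hydrogen, joins these two carbons: `N[O:6][C:5](=[O:2])[CH:7]=[C:1](O)O>>N[O:6][C:1](O)(O)[CH:7]=[C:5]=[O:2]`.

The bonds that change in this step: a carbon-oxygen bond forms, a carbon-oxygen bond breaks, a carbon-carbon single bond becomes a double bond and a carbon-carbon double bond becomes a single bond; the members of its class, steps that start from one molecule, drawn from two public data sets and recomputed here, share this pattern. Of a structure only the changing bonds, and which of them have an atom in common, decide on membership; 10 non-hydrogen atoms is the largest member's size.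

What do you have on the left? One molecule, an open chain. C5 holds O2 as its carbonyl oxygen and is single-bonded to O6, and O6 carries the amino group. C5 is joined to C7 by a single bond, and C1-C7 is the drawn double bond. Which atom changes its partner? O6 does: C5-O6 breaks and C1-O6 forms. And what happens along the carbon chain? C1-C7 drops to a single bond, and C5-C7 rises to a double bond. Which atoms make up the ring at the saddle point? O6, C5, C7 and C1 form a four-membered ring, and O2 lies outside it. What is new on the right? A ketene: C5 bears double bonds to C7 and to O2, and C1 is now a saturated carbon bearing three oxygens, O6 and those of the two hydroxyl groups.

One level throughout, B3LYP-D3(BJ)/def2-SVP, gas phase, geometries and harmonic frequencies included; in this class one molecule passes through the saddle point; each barrier is taken from the minimum at the reactant end of the path. At absolute zero the vibrations still hold energy, the zero-point energy; its change up to the saddle point corrects the electronic barrier. The electronic barrier of this step, 39.6 kcal/mol, becomes 38.2 kcal/mol with zero-point energy: the correction amounts to -1.4 kcal/mol. In the 284 steps counted for this class the median correction is -2.5 kcal/mol, four in five from -3.2 kcal/mol to -1.6 kcal/mol; this step's correction lies over that range. The rule to carry over: electronic barrier less 2.5 kcal/mol gives the barrier with zero-point energy, within 0.9 kcal/mol for at least four in five counted steps. Applied here the rule yields 37.1 kcal/mol, the calculation 38.2 kcal/mol; that leaves 1.1 kcal/mol, which is outside the margin.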